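Start with the groups on and next to the reacting atoms, and keep them in view as you read the reaction: `O=[N+]([O-])c1cccc([C@@H:5]2[CH:2]=[CH:3][CH2:6][S:4]2(=O)=O)c1>>O=[N+]([O-])c1cccc(/[CH:5]=[CH:2]/[CH:3]=[CH2:6])c1.O=[S:4]=O`. As drawn, from left to right, this step is a cheletropic loss of sulfur dioxide from a 3-sulfolene to a diene.

What sits on the reacting atoms? S4 carries two oxo oxygens and is bonded to two ring carbons, C5 and C6. C6 is a plain methylene with two hydrogens. C5 is the substituted carbon: it bears one hydrogen and an aryl ring, a benzene ring with a nitro group meta to the point of attachment. C5 is also a stereocentre as drawn, the only one in the molecule. Beside these two carbons stand C2 and C3, each with one hydrogen, joined by the ring's double bond. How do the atoms link up? Walk round the ring and you meet C5, C2, C3, C6 and S4, then C5 again: a five-membered ring of four carbons and one sulfur.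

Which bonds change? C5-S4 breaks and C6-S4 breaks, and S4 leaves with its two oxygens as sulfur dioxide. C5-C2 rises to a double bond, C3-C6 rises to a double bond, and C2-C3 drops to a single bond. What is new on the right? An open chain of four carbons with two double bonds: C5 bears its hydrogen and the aryl ring on a double bond drawn with the E geometry, and C6 is now a terminal methylene.

Geometries from B3LYP-D3(BJ)/def2-SVP; on them electronic energies in the gas phase, barriers from the reactant at its lowest located minimum. At B3LYP-D3(BJ)/def2-SVP this step's barrier is 16.4 kcal/mol, at B3LYP-D3(BJ)/def2-TZVP 20.3 kcal/mol: a move by +3.9 kcal/mol. The class's own record, 477 steps computed alike: a median move of +5.2 kcal/mol, eight of ten from +3.7 kcal/mol to +6.3 kcal/mol: this step lies inside that span. In eight of ten or more of these steps the class's median, added to the barrier at B3LYP-D3(BJ)/def2-SVP, gave the barrier at B3LYP-D3(BJ)/def2-TZVP to within 1.5 kcal/mol: on a next step of the class computed alike allow for that much. For this step the sum is 21.6 kcal/mol and the barrier at B3LYP-D3(BJ)/def2-TZVP 20.3 kcal/mol: 1.3 kcal/mol apart, within the allowance. This step's barrier is better taken from ωB97M-V/def2-TZVP, which on the same geometries gives 30.0 kcal/mol.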